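The forecaster thought at once of a migration within one molecule. In `C=[N:7]/C(O)=[C:1](/C)[C:8](=C)N` the carbon C8, which bears an amino group and a terminal methylene, is attached to the alkene carbon C1. The imine nitrogen N7 sits across the hydroxyl-bearing carbon from C1. In `C=[N+:7](/C(O)=[C-:1]/C)[C:8](=C)N` the bond C8-N7 forms and C1-C8 breaks. No bond to hydrogen changes.

What would the saddle point look like? The forecaster pictured a bridged arrangement in which the migrating carbon would be bound to its old and its new partner at once. As drawn, the product carries a formal positive charge on N7 and a formal negative charge on C1, which keeps only a methyl group beside it. The forecaster reasoned that the carbon between them could not pass the negative charge on to the nitrogen, since the nitrogen would already be engaged in its double bond to the methylene. It thought that the amino group on the migrating carbon could offset the separation of charge only in part. A transition state close to the charge-separated product was therefore expected, and the new bond should by then be largely made while the old one should be stretched.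

How high would the climb be? The forecaster argued that a shift of a carbon group with such a build-up of charge should cost far more than an ordinary pericyclic rearrangement, and that the absence of any surrounding medium should add to the cost. For the two distances it expected values beyond those of normal single bonds, with both contacts still engaged.

Now the geometry. In the starting minimum the calculation has C1-C8 measuring 1.49 Å at the reactant end of the path. At the saddle point the optimised structure shows C1-C8 measuring 1.99 Å at the transition state. For this distance, the forecast of 2.25 Å for C1-C8 is 0.26 Å longer than the calculated value.

The other changing bond comes next. The same structure has C8-N7 measuring 1.61 Å, and the path ends with C8-N7 measuring 1.49 Å at the product end of the path. The blind forecast of 1.85 Å for C8-N7 at the transition state is 0.24 Å longer than the calculated value.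

How far have the two bonds come at that point? A word on the measures: bond orders are Wiberg bond orders in the IAO basis and charges are IAO charges, at B3LYP-D3(BJ)/def2-SVP. By these measures, C8-N7 has covered 80% of the way to its product bond order at the transition state, and C1-C8 has covered 58% of the way to its product bond order. Also, on average the two forming and breaking bonds stand at 69% of their change in bond order. On the position of the saddle point along the path, the blind forecast that the transition state would be late holds: the transition state is late.

What moves in the imaginary mode? The structure has a single imaginary frequency of 345i cm-1. Within that mode, of the stretching of the two forming and breaking bonds in the imaginary mode, C1-C8 makes up 86%.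

Where does the charge go? The atom C1 carries -0.05 e on C1 at the reactant end of the path and -0.19 e on C1 at the transition state. The nitrogen carries -0.25 e on N7 at the reactant end of the path and 0.00 e on N7 at the transition state.

The energies remain. As a convention, what follows is electronic energy at M06-2X/def2-TZVP on geometries from B3LYP-D3(BJ)/def2-SVP in the gas phase wherever nothing else is named, with each barrier counted from the minimum at the reactant end of the path. The two minima are separated by a reaction energy in electronic energy between the minima at the two ends of the path at M06-2X/def2-TZVP//B3LYP-D3(BJ)/def2-SVP in the gas phase that comes to 70.9 kcal/mol. Two other functionals were also applied to the same geometries. One of them yields an 86.2 kcal/mol barrier in electronic energy above the minimum at the reactant end of the path at B3LYP-D3(BJ)/def2-SVP in the gas phase. The other yields an 85.1 kcal/mol barrier in electronic energy above the minimum at the reactant end of the path at ωB97M-V/def2-TZVP//B3LYP-D3(BJ)/def2-SVP in the gas phase. The calculation finally puts the saddle point at an 85.5 kcal/mol barrier in electronic energy above the minimum at the reactant end of the path at M06-2X/def2-TZVP//B3LYP-D3(BJ)/def2-SVP in the gas phase. Regarding this height, the blind forecast of 55.0 kcal/mol for the barrier in electronic energy above the minimum at the reactant end of the path at M06-2X/def2-TZVP//B3LYP-D3(BJ)/def2-SVP in the gas phase lies 30.5 kcal/mol under the calculated value.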